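A: Here is the step as drawn: `[H]/[N:8]=[CH:5]/[C:3]1(O)C(=C)[C:7]1(C)[OH:1]>>C=C(/[C:3](O)=[CH:5]\[NH2:8])[C:7](C)=[O:1]`. Which of the bonds that form or break has come furthest at the transition state?

B: Describe the drawing before we look at anything computed.

A: The reactant is a three-membered carbon ring. One ring carbon carries an exocyclic methylene group. C3 carries a hydroxyl group and the imine side chain, in which C5 is doubly bonded to N8. C7 carries a methyl group and the hydroxyl group made of O1 and H1.

B: And the product is an open chain?

A: Yes. C3-C7 breaks, which opens the ring. O1-H1 breaks and N8-H1 forms, so the hydrogen ends on nitrogen as part of an amino group. C7-O1 rises to a double bond, giving a methyl ketone. C3-C5 rises to a double bond, and N8-C5 drops to a single bond. The reacting atoms H1, O1, C7, C3, C5 and N8 form a ring of six atoms at the transition state.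

B: Then let us see the bonds at the three places along the path.

A: The Wiberg bond orders (IAO basis, at B3LYP-D3(BJ)/def2-SVP) of the bonds that change, each at the reactant end of the path, at the transition state and at the product end: N8-H1 0.12, 0.25, 0.83; O1-H1 0.75, 0.62, 0.08; C3-C7 0.80, 0.49, 0.00; C7-O1 1.03, 1.19, 1.78; C3-C5 1.04, 1.23, 1.61; N8-C5 1.89, 1.66, 1.21.

B: That brings us back to your opening question.

A: In the calculation, of the bonds that form or break, C3-C7, which breaks, has come furthest at the transition state, 39% of its change in bond order, and N8-H1, which forms, least, 18%.

B: C3-C7 is the ring bond between the two carbons that bear oxygen, and N8-H1 joins the imine nitrogen to the hydroxyl hydrogen. How evenly do the three bonds move along?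

A: By the computed orders, the synchronicity at the transition state is 0.73: it is counted only over the bonds that form or break (N8-H1, O1-H1 and C3-C7), not over those that only change their order, and 1 would mean that all of them have gone through the same share of their change in bond order.

B: Now the atoms themselves. What do they carry at the same three places?

A: Reactant end of the path, transition state, product end: in that order, the named atoms' IAO charges, at B3LYP-D3(BJ)/def2-SVP, in e: H1 0.33, 0.32, 0.27; O1 -0.53, -0.47, -0.41; C7 0.23, 0.27, 0.38; C3 0.12, 0.09, 0.11; C5 0.05, 0.01, -0.07; N8 -0.43, -0.48, -0.48.

B: Does any of the six atoms stand out on the way up?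

A: For this ascent, no labelled atom's charge moves by as much as 0.10 e on the way to the transition state.

B: And how is the change spread over the whole path?

A: Over both sides of the saddle point, about half of the shift in charge on the named atoms is done by the transition state.

B: What remains is the height of the climb.

A: The calculation gives a barrier in electronic energy above the minimum at the reactant end of the path at ωB97M-V/def2-TZVP//B3LYP-D3(BJ)/def2-SVP in the gas phase that comes to 7.6 kcal/mol.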